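`O=c1o[cH:5][cH:2][cH:6][cH:8]1.O=[N+]([O-])/[CH:7]=[CH:1]/C1CC1>>O=C1O[C@@H:5]2[CH:2]=[CH:6][C@H:8]1[C@@H:7]([N+](=O)[O-])[C@@H:1]2C1CC1`

`O=c1o[cH:5][cH:2][cH:6][cH:8]1.CC(C)/[CH:1]=[CH:7]/[N+](=O)[O-]>>CC(C)[C@@H:1]1[C@@H:5]2OC(=O)[C@@H:8]([CH:6]=[CH:2]2)[C@H:7]1[N+](=O)[O-]`

Taken from left to right as drawn, each of the two reactions is a Diels-Alder reaction of a 2-pyrone with an alkene.

The cyclopropyl member and the isopropyl member both start from the same pyrone, a six-membered ring made up of the ring oxygen, the carbonyl carbon and the four carbons C5, C2, C6 and C8. C8 is bonded to the carbonyl carbon and C5 to the ring oxygen, and the ring is drawn with double bonds at C2-C5 and C8-C6. The other molecule on the left-hand side of each member is an alkene with its double bond at C7-C1 and a nitro group on C7.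

The right-hand side of each member is one molecule. It has two bonds that the left-hand side lacks: C8-C7 forms and C5-C1 forms. These close a new ring of six carbons, C5, C2, C6, C8, C7 and C1, and the carbonyl carbon and ring oxygen now bridge C8 and C5. C2-C5 drops to a single bond, C8-C6 drops to a single bond, and C7-C1 drops to a single bond, while C6-C2 rises to a double bond.

The one thing changed between the members is the group on C1: a cyclopropyl group in the cyclopropyl member, an isopropyl group in the isopropyl member. On the left-hand side it sits directly on an end of the alkene double bond. On the right-hand side it sits on the same atom, now a ring carbon bonded to C5 and C7, so in both members it stands on an atom whose bonds change.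

Reactants and products keep the structures optimised at B3LYP-D3(BJ)/def2-SVP, where their harmonic frequencies are computed as well; only the kind of energy changes; level and medium stay B3LYP-D3(BJ)/def2-SVP and the gas phase; right-hand side less left-hand side, taken between the separate, relaxed molecules of the two sides: that is either member's reaction energy; two reaction energies within 1.0 kcal/mol of each other are too close to call; otherwise the more negative one is named as the lower; free energy is meant at 298.15 K, with each molecule as an ideal gas at 1 atm; a product that is one molecule has less free motion than the two reactants had, and only the free energy counts that loss of entropy.

Taken in electronic energy, the reaction energy is -24.1 kcal/mol in the cyclopropyl member's case and -24.8 kcal/mol in the isopropyl member's; neither is named as the lower, since 0.7 kcal/mol is too close to call.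

In free energy, -5.6 kcal/mol is computed as the reaction energy of the cyclopropyl member, -7.2 kcal/mol as that of the isopropyl member: a difference of 1.6 kcal/mol, and the isopropyl member lies lower.

The difference, the isopropyl member's reaction energy less the cyclopropyl member's, is itself a reaction energy: that of a formal exchange, the isopropyl member's reaction run forwards and the cyclopropyl member's run backwards.

Between electronic energy and free energy the shifts in reaction energy are +18.5 kcal/mol for the cyclopropyl member, +17.6 kcal/mol for the isopropyl member: the difference goes from -0.7 kcal/mol to -1.6 kcal/mol, a change of 0.9 kcal/mol.

For 178 counted pairs from 125 reactions of the class, signs aside, the median is 18.7 kcal/mol for a reaction energy's shift and 0.3 kcal/mol for a difference's change, and 0.7 kcal/mol bounds the change in eight pairs out of ten; ranking is possible in electronic energy for 124 pairs: in free energy the ranking comes out the same in 109, opposite in none, too close to call in 15; the pairs counted for the class include this pair.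

Looking ahead to the next pair of this class, take the difference in free energy to be its value in electronic energy: within 0.7 kcal/mol of that value eight times out of ten; the ranking is kept in 109 of 124 ranked pairs; a difference changes by 0.3 kcal/mol in the median, a reaction energy on its own shifts by 18.7 kcal/mol: at least twice as much; the accuracy of the harmonic treatment is not what these counts test.

Carried over unchanged, this pair's difference would be off by 0.9 kcal/mol, outside the 0.7 kcal/mol allowed; in electronic energy no lower member can be named, while in free energy the isopropyl member lies lower.

How often such an estimate holds was counted on some computed cases of the class; for further cases it may hold less often.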